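The bonds to be made and broken go by the atom labels of the drawing: `COC(=O)[c:7]1c(=O)o[cH:9][cH:5][cH:8]1.C[C:1](C(F)(F)F)=[CH2:4]>>COC(=O)[C@:7]12C(=O)O[C@H:9]([CH:5]=[CH:8]1)[C@@:1](C)(C(F)(F)F)[CH2:4]2`. The step drawn here, read from left to right, is a Diels-Alder reaction of a 2-pyrone with an alkene. Two bonds form, C7-C4 and C9-C1, and no bond breaks outright. The pyrone ring holds five carbons and one oxygen. Its ring oxygen is joined to C9 on one side and to the ring carbonyl carbon on the other, and that carbonyl carbon is joined to C7. The remaining ring atoms run C7, C8, C5, C9, drawn with double bonds at C7-C8 and C5-C9 and a single bond at C8-C5. C7 bears a methyl ester group and no hydrogen, while C8, C5 and C9 bear one hydrogen each. In the alkene, C4 is a methylene end, double-bonded to C1, and C1 bears a methyl group and a trifluoromethyl group. In the step, the methylene carbon C4 bonds to C7, and C1 bonds to C9. C7-C8 drops to a single bond, C5-C9 drops to a single bond, and C4-C1 drops to a single bond. C8-C5 rises to a double bond. The product has a new six-membered carbon ring, C7, C8, C5, C9, C1, C4, and the ring ester link of the pyrone spans C7 and C9 as a bridge. C7 and C1 are quaternary carbons, C9 keeps one hydrogen beside its oxygen, and C4 is a methylene between C7 and C1.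

One level throughout, B3LYP-D3(BJ)/def2-SVP, geometries and harmonic frequencies included; 298.15 K, ideal gases at 1 atm each; in this class two molecules meet at the saddle point; each barrier is taken from the separated molecules. A free energy of activation holds more than the electronic barrier: the changes in zero-point energy and thermal enthalpy, and the entropy change times minus the temperature. In free energy the barrier of this step reads 32.1 kcal/mol, in electronic energy 16.2 kcal/mol: they differ by the correction, +15.9 kcal/mol. +15.3 kcal/mol is the entropy term by itself: where two molecules moved and turned freely, one unit does so at the saddle point, and the rest has become vibration. 180 steps of the class are counted: their median correction is +15.5 kcal/mol, and four of five run from +14.8 kcal/mol to +16.3 kcal/mol; this step's correction lies inside that range. For a further step of the class: its electronic barrier plus 15.5 kcal/mol, margin 0.8 kcal/mol: enough in at least four of five counted steps. Here: 31.7 kcal/mol by the sum, 32.1 kcal/mol by the calculation: 0.4 kcal/mol apart, inside the margin.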